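In the reaction `Cl/[CH:7]=[CH:8]/[CH:9]=[O:1].C1C[CH:4]=[CH:2]O1>>Cl[C@H:7]1[CH:8]=[CH:9][O:1][C@H:2]2OCC[C@@H:4]12`, a chlorine atom sits on C7, C8 links C7 to the aldehyde carbon C9, and O1 is the aldehyde oxygen. In the other partner, both alkene carbons belong to a five-membered ring: the ring oxygen sits on C2, and a ring methylene group sits on C4. The step drawn here, read from left to right, is a hetero-Diels-Alder reaction of a heterodiene with an alkene. Two bonds form, C7-C4 and O1-C2. C7-C8, C9-O1 and C4-C2 each drop to a single bond, and C8-C9 rises to a double bond. At the transition state the reacting atoms form a ring of six atoms, in the endo arrangement.

The forecaster reasoned that the ring oxygen would push electron density onto C4. It reasoned that C4 would pair with the electrophilic carbon C7. The forecaster thought that the chlorine atom would help C7 in that acceptor role. The forecaster judged that this polarised pairing would ease the climb. For the reaction energy, the forecaster argued that two pi bonds would be traded for a carbon-carbon and a carbon-oxygen sigma bond. It expected the new acetal centre to stabilise the product, and the step should run clearly downhill. The forecaster assumed that the loss of the strong carbonyl pi bond would make the release smaller than in an all-carbon counterpart.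

From here on, unless the sentence names something else, read every energy as electronic energy at ωB97M-V/def2-TZVP on geometries from B3LYP-D3(BJ)/def2-SVP in the gas phase and every barrier as measured from the separated molecules. The climb to the saddle point comes out as a barrier of 17.0 kcal/mol in electronic energy above the separated molecules at ωB97M-V/def2-TZVP//B3LYP-D3(BJ)/def2-SVP in the gas phase. On the height of this climb, the blind forecast of 18.0 kcal/mol for the barrier in electronic energy above the separated molecules at ωB97M-V/def2-TZVP//B3LYP-D3(BJ)/def2-SVP in the gas phase came out 1.0 kcal/mol too high, which counts as a hit. Zero-point energy enters next, giving a barrier of 19.1 kcal/mol in electronic energy with zero-point energy above the separated molecules at ωB97M-V/def2-TZVP//B3LYP-D3(BJ)/def2-SVP in the gas phase. The enthalpy counterpart is a barrier of 18.1 kcal/mol in enthalpy above the separated molecules at ωB97M-V/def2-TZVP//B3LYP-D3(BJ)/def2-SVP in the gas phase. Free energy follows with a barrier of 32.5 kcal/mol in free energy (harmonic, 1 atm) above the separated molecules at ωB97M-V/def2-TZVP//B3LYP-D3(BJ)/def2-SVP in the gas phase. The treatment of the low modes then gives a barrier of 32.7 kcal/mol in free energy (low modes after Grimme, 1 atm) above the separated molecules at ωB97M-V/def2-TZVP//B3LYP-D3(BJ)/def2-SVP in the gas phase.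

The standard state of a free energy for dissolved species is a fixed reference concentration of each molecule, chosen in place of a fixed gas pressure. On that footing the calculation has a barrier of 30.6 kcal/mol in free energy (harmonic, 1 M) above the separated molecules at ωB97M-V/def2-TZVP//B3LYP-D3(BJ)/def2-SVP in the gas phase. The Grimme treatment of the low modes yields a barrier of 30.8 kcal/mol in free energy (low modes after Grimme, 1 M) above the separated molecules at ωB97M-V/def2-TZVP//B3LYP-D3(BJ)/def2-SVP in the gas phase.

The count can also start at the complex that the two partners form, which gives a barrier of 21.8 kcal/mol in electronic energy above the complex of the two partners at ωB97M-V/def2-TZVP//B3LYP-D3(BJ)/def2-SVP in the gas phase. From the same complex, the free energy comes to a barrier of 25.5 kcal/mol in free energy (harmonic, 1 M) above the complex of the two partners at ωB97M-V/def2-TZVP//B3LYP-D3(BJ)/def2-SVP in the gas phase. Counted from the complex of the two partners the barrier in electronic energy at B3LYP-D3(BJ)/def2-SVP in the gas phase is 7.9 kcal/mol higher than counted from the separated molecules. Keep basis-set superposition in mind: with a double-zeta basis, partners that sit close use each other's basis functions, so the complex and the saddle point both come out a few kcal/mol too low relative to the separated molecules.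

The path ends with a reaction energy of -31.2 kcal/mol in electronic energy between the minima at the two ends of the path at ωB97M-V/def2-TZVP//B3LYP-D3(BJ)/def2-SVP in the gas phase. The same minima show a reaction energy of -28.0 kcal/mol in electronic energy between the minima at the two ends of the path at B3LYP-D3(BJ)/def2-SVP in the gas phase. The separate molecules show a reaction energy of -35.9 kcal/mol in electronic energy between the separate, relaxed molecules of the two sides at ωB97M-V/def2-TZVP//B3LYP-D3(BJ)/def2-SVP in the gas phase. The blind forecast of -21.0 kcal/mol for the reaction energy in electronic energy between the separate, relaxed molecules of the two sides at ωB97M-V/def2-TZVP//B3LYP-D3(BJ)/def2-SVP in the gas phase came out 14.9 kcal/mol too high.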